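The question: which bonds change in `[OH+]=C([CH:4]=[CH2:9])/[C:5](Cl)=[CH:2]/F>>OC1=[C:5](Cl)[C@@H:2](F)[CH2:9][CH+:4]1`, and what does the calculation give for the barrier of this step? The step drawn here, read from left to right, is a Nazarov cyclisation. One bond has to be made, C9-C2, and none between labelled atoms has to be broken outright. C9-C4 drops to a single bond, and C5-C2 drops to a single bond. The reactant is an open cation with a chain of five carbons. At the middle of the chain stands an unlabelled carbon, double-bonded to an oxygen that bears one hydrogen and the formal positive charge. Two arms leave this central carbon. One arm is an unsubstituted vinyl group: C4 is bonded to the central carbon and bears one hydrogen, and C9 is its methylene end. The other arm starts at C5, which bears chlorine, and ends at C2, which bears fluorine and one hydrogen. C9 and C2 are therefore the two ends of the chain, and the new bond joins them. The product has a new five-membered carbon ring, closed by C9-C2. In it C9 is a ring methylene, and C2 is a stereocentre bearing fluorine and hydrogen. The formerly central carbon now bears a hydroxyl group and a double bond to C5, which keeps its chlorine. The formal positive charge is drawn on C4, which keeps its one hydrogen. Counted from the reactant at its lowest located minimum: electronic energies, gas phase, geometries from B3LYP-D3(BJ)/def2-SVP throughout. -1.1 kcal/mol: by so much this step's barrier moves from B3LYP/def2-SVP, 20.4 kcal/mol, to B3LYP-D3(BJ)/def2-SVP, 19.3 kcal/mol. Its class, 130 steps computed alike, has a median of -1.5 kcal/mol for that change, with eight of ten from -2.3 kcal/mol to -0.6 kcal/mol: this step lies inside that span. The barrier at B3LYP/def2-SVP with the class's median added came within 0.9 kcal/mol of the barrier at B3LYP-D3(BJ)/def2-SVP in eight of ten or more of these steps: allow for as much on a next step of the class. On this step itself 20.4 kcal/mol with the median added gives 18.9 kcal/mol, 0.4 kcal/mol from the 19.3 kcal/mol at B3LYP-D3(BJ)/def2-SVP: within that allowance; without the median added the miss is 1.1 kcal/mol; this step is one of the 130 steps counted.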